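Which bonds change in `Fc1ccc([C:7]#[N+:4][CH2-:6])cc1.C[C:9]#[C:8]c1ccoc1>>C[C:9]1=[C:8](c2ccoc2)[C:7](c2ccc(F)cc2)=[N:4][CH2:6]1`, and what barrier does the calculation give for this step? On the nitrogen-containing molecule a para-fluorophenyl group sits on C7, which is bonded to N4, and C6 at the other end of the chain is a methylene carbon with two hydrogens. As drawn, N4 carries a formal positive charge and C6 a formal negative charge. On the alkyne a methyl group sits on C9 and a furan ring sits on C8, joined through the ring carbon beta to the ring oxygen.

As drawn, from left to right, this step is a 1,3-dipolar cycloaddition of a nitrile ylide to an alkyne.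

The ylide brings the chain C7, N4, C6, with a triple bond between C7 and N4 and a single bond between N4 and C6. The alkyne brings C8 and C9, triply bonded to each other. The labels pair the ends of the chain with the alkyne carbons: C7 meets C8, the aryl-bearing carbon meeting the furan-bearing carbon, and C6 meets C9, the methylene carbon meeting the methyl-bearing carbon. Two bonds form: C7-C8 forms and C6-C9 forms. C8-C9 drops to a double bond. The furan ring, the fluorophenyl ring and the methyl group each stay as drawn.

What is new in the product is a five-membered ring of N4, C6, C9, C8 and C7, which carries a double bond between C7 and N4 and another between C8 and C9. Both formal charges are gone, and C6 is now a ring methylene carbon between N4 and C9.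

On geometries from B3LYP-D3(BJ)/def2-SVP throughout: electronic energies in the gas phase, with barriers from the separated molecules. +1.7 kcal/mol: by so much this step's barrier moves from B3LYP-D3(BJ)/def2-SVP, 7.2 kcal/mol, to B3LYP-D3(BJ)/def2-TZVP, 8.9 kcal/mol. Among the 50 steps of its class computed alike the median move is +1.6 kcal/mol; between +1.3 kcal/mol and +2.2 kcal/mol lie eight of ten: this step lies inside that span. What to allow for on a next step of this class computed alike: 0.6 kcal/mol around the barrier at B3LYP-D3(BJ)/def2-SVP with the class's median added, as in eight of ten or more of these steps. On this step itself 7.2 kcal/mol with the median added gives 8.8 kcal/mol, 0.1 kcal/mol from the 8.9 kcal/mol at B3LYP-D3(BJ)/def2-TZVP: within that allowance; with nothing added the two barriers lie 1.7 kcal/mol apart; this step is one of the 50 steps counted.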